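Bonds to break in `N#Cc1ccc([N:8]2[CH2:6][CH2:3][C:1]2=O)cc1>>N#Cc1ccc([N:8]=[C:1]=O)cc1.[CH2:6]=[CH2:3]`: C3-C1 and C6-N8; no pair of atoms that starts apart gets joined. The step drawn here, read from left to right, is a [2+2] cycloreversion of a beta-lactam to an alkene and an isocyanate. Left side, one molecule, `N#Cc1ccc([N:8]2[CH2:6][CH2:3][C:1]2=O)cc1`: a four-membered ring of one nitrogen and three carbons, with a carbonyl in the ring and an aryl group on the nitrogen. Ring bonds by label: N8 to C6, C6 to C3, C3 to C1, C1 back to N8. C1 is the carbonyl carbon, bonded to the oxygen as well as to its two ring neighbours. C3 and C6 are methylene carbons, two hydrogens each. N8 has no hydrogen: its third bond goes to a benzene ring, and the cyano group stands para to N8 on that ring. Right side, two molecules. `N#Cc1ccc([N:8]=[C:1]=O)cc1` is the isocyanate: N8-C1 rises to a double bond, and C1 also has a double bond to the oxygen. N8 has two bonding partners there, C1 and the aryl ring. `[CH2:6]=[CH2:3]` is ethene, with C3 and C6 as its only carbons: C3-C6 rises to a double bond. No atom carries a formal charge on either side. All energies are electronic energies in the gas phase; by reaction energy is meant the difference between the separate, relaxed molecules of the two sides; one set of geometries, optimised at B3LYP-D3(BJ)/def2-SVP, serves both levels. This step's reaction energy reads 20.1 kcal/mol at M06-2X/def2-TZVP and 21.6 kcal/mol at ωB97M-V/def2-TZVP, a shift of +1.5 kcal/mol. In this class, with 46 steps counted, the same change of level shifts the reaction energy by +2.5 kcal/mol in the median, by +1.6 kcal/mol to +3.2 kcal/mol in eight of ten; among those counted, this step lies under that span. On a further step of the class, the reaction energy at ωB97M-V/def2-TZVP is estimated as the one at M06-2X/def2-TZVP plus 2.5 kcal/mol; 0.9 kcal/mol is the margin, as far as that span reaches from the median; the margin is on the shift between the two levels alone, not on how accurate either level is. On this step: 20.1 kcal/mol plus 2.5 kcal/mol gives 22.6 kcal/mol, against 21.6 kcal/mol at ωB97M-V/def2-TZVP; the difference, 1.0 kcal/mol, is outside the margin.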